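`O=[C:5]1[CH2:7][C@:3](C2OCCO2)(C(F)(F)F)[O:2]1`

Start at C3 of the four-membered ring. This carbon carries a trifluoromethyl group and a five-membered ring of three carbons and two oxygens, attached through the carbon that stands between those two oxygens. C3 is also bonded to the ring oxygen O2 and to the methylene carbon C7. It has no hydrogen and is a stereocentre as drawn. C7 has two hydrogens and links C3 to the carbonyl carbon C5. C5 bears its exocyclic oxygen and is bonded to O2. The reaction as drawn is `O=[C:5]1[CH2:7][C@:3](C2OCCO2)(C(F)(F)F)[O:2]1>>O=[C:5]=[CH2:7].FC(F)(F)[C:3](C1OCCO1)=[O:2]`. As drawn, from left to right, this step is a [2+2] cycloreversion of a beta-lactone to a ketene and a carbonyl compound. The beta-lactone here is `O=C1C[C@](C2OCCO2)(C(F)(F)F)O1`, the ketene is `C=C=O` and the carbonyl compound is `O=C(C1OCCO1)C(F)(F)F`.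

Two ring bonds break: C7-C3, between the methylene carbon and the substituted carbon, and O2-C5, between the ring oxygen and the carbonyl carbon. These two bonds share no atom, and the ring opens into two fragments, one molecule giving two with no atom lost. C7-C5 rises to a double bond. C3-O2 rises to a double bond. In the ketene, C5 now bears two double bonds, one to its carbonyl oxygen and one to C7, and C7 keeps its two hydrogens. In the other product, C3 is a ketone carbon that holds the trifluoromethyl group and the five-membered ring, and it carries no stereo mark as drawn. The three fluorines and the five-membered ring take part in none of the bond changes.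

Gas phase, electronic energies, barriers from the reactant at its lowest located minimum; the geometries come from B3LYP-D3(BJ)/def2-SVP. At B3LYP-D3(BJ)/def2-SVP this step's barrier is 53.7 kcal/mol, at ωB97M-V/def2-TZVP 54.3 kcal/mol: a move by +0.6 kcal/mol. Its class, 161 steps computed alike, has a median of +5.4 kcal/mol for that change, with eight of ten from +3.5 kcal/mol to +7.9 kcal/mol: this step lies under the lower end of that span. In eight of ten or more of these steps the class's median, added to the barrier at B3LYP-D3(BJ)/def2-SVP, gave the barrier at ωB97M-V/def2-TZVP to within 2.5 kcal/mol: on a next step of the class computed alike allow for that much. For this step the sum is 59.1 kcal/mol and the barrier at ωB97M-V/def2-TZVP 54.3 kcal/mol: 4.8 kcal/mol apart, outside the allowance.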